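The bonds to make and break stand in this drawing: `CC(C)(C)C[CH2:6][c:1]1[n:2][o:9][c:7](=O)[o:4]1>>CC(C)(C)C[CH2:6][N:2]=[C:1]=[O:4].O=[C:7]=[O:9]`. C6-N2 forms, while C6-C1, N2-O9 and C7-O4 break.

The reactant is a five-membered ring of two carbons, one nitrogen and two oxygens, with one side chain on it. In that ring, C1 sits between N2 and O4, C7 sits between O9 and O4, and N2 and O9 are joined to close the circle. C7 carries a carbonyl oxygen outside the ring. C1 carries the chain: the carbon attached to it is the methylene C6, and a second methylene group links C6 to a tert-butyl group. N2 and O9 carry nothing beyond their ring bonds.

The ring comes apart into two molecules, and the chain moves from C1 to its ring neighbour N2. C1-O4 rises to a double bond, and O9-C7 rises to a double bond. The chain now ends with N2 bound to C6 and doubly bound to C1, which bears O4 as its only other partner: an isocyanate. The other molecule is carbon dioxide, with C7 holding O9 and its carbonyl oxygen.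

49 reactions that we have computed ourselves make up a card (a summary in numbers, counted over reactions of one class) of this reaction's class: each is, as drawn, a loss of carbon dioxide from a dioxazolone to an isocyanate (the Lossen type); these reactions all start from a 1,4,2-dioxazol-5-one whose position 3 is bound to a CH2 group. Energies are electronic energies at ωB97M-V/def2-TZVP//B3LYP-D3(BJ)/def2-SVP in the gas phase; a barrier counts from the minimum at the reactant end of the path. On the card the middle eight tenths of the barriers run from 41.4 kcal/mol to 42.7 kcal/mol, around a median of 41.9 kcal/mol. The card's test on itself: each member is left out in turn and given the median of the others; the mean absolute error is 0.4 kcal/mol, and 100% of the estimates lie within two kcal/mol. The card's estimate for this reaction, made without it, comes to 41.9 kcal/mol. Computed for this reaction itself, the barrier is 42.1 kcal/mol. Among the card's barriers this one lies inside the span that holds eight of ten. At 0.2 kcal/mol too low, the estimate's miss is smaller than the card's mean error of 0.4 kcal/mol. At the saddle point, for C6-N2 the card's middle eight tenths run from 2.20 Å to 2.24 Å, the card's estimate is 2.21 Å, the calculated length 2.20 Å; for C6-C1 the card's middle eight tenths run from 1.56 Å to 1.58 Å, the card's estimate is 1.57 Å, the calculated length 1.57 Å; for N2-O9 the card's middle eight tenths run from 1.91 Å to 1.94 Å, the card's estimate is 1.93 Å, the calculated length 1.94 Å; for C7-O4 the card's middle eight tenths run from 2.15 Å to 2.24 Å, the card's estimate is 2.19 Å, the calculated length 2.19 Å.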